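Notes for later on this one. In `FC(F)[C:5]#[N+:3][S-:9]`, a nitrile sulfide, a difluoromethyl group sits on C5, C5 is triple-bonded to N3, and N3 is bonded to S9; N3 bears the formal plus charge and S9 the formal minus charge. In `C[C:7]1=[CH:1]CCCC1=O`, a cyclohexenone, the ring has six members. C7 carries a methyl group and is bonded to the ketone carbon, while C1 carries one hydrogen and is bonded to a ring methylene. C1 and C7 share the ring's carbon-carbon double bond, so one end of that double bond is the substituted carbon beside the carbonyl and the other is the ring carbon with the hydrogen.

Now the labelled reaction: `FC(F)[C:5]#[N+:3][S-:9].C[C:7]1=[CH:1]CCCC1=O>>C[C@:7]12C(=O)CCC[C@H:1]1[C:5](C(F)F)=[N:3][S:9]2`.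

Reading across the arrow, the three atoms C5, N3 and S9 add over C1 and C7. C5-C1 forms and S9-C7 forms, so two bonds form in the same step. The carbon end of the three-atom unit goes to C1, and the sulfur end goes to C7. C1-C7 drops to a single bond. C5-N3 goes from a triple bond to a double bond as drawn. C1 keeps its hydrogen, and C7 now has four neighbours and no hydrogen: the methyl carbon, the ketone carbon, C1 and S9. The product `C[C@@:7]12[S:9][N:3]=[C:5](C(F)F)[C@@H:1]1CCCC2=O` has no formal charges. It holds a new five-membered ring of C5, N3, S9, C7 and C1, and this ring shares C1 and C7 with the six-membered ring. Both C1 and C7 are stereocentres as drawn.

Each number in a solvent rests on single points at the gas-phase geometries, in electronic energy at B3LYP-D3(BJ)/def2-SVP, and is set against the gas phase; the barrier is counted from the complex of the two partners; up to 0.5 kcal/mol counts as about the same. For this step the calculation gives a barrier of 6.5 kcal/mol in the gas phase. Acetonitrile raises the barrier by 1.2 kcal/mol in the conductor-like model and raises it by 1.6 kcal/mol in SMD. The ketone carbon stays bonded to C7 on both sides of the arrow. Toluene raises the barrier by 0.6 kcal/mol in the conductor-like model and raises it by 1.2 kcal/mol in SMD. The methyl group stays on C7 on both sides of the arrow. Acetonitrile leaves the barrier 0.6 kcal/mol above where toluene leaves it, both in the conductor-like model. Charges are IAO charges. The labelled atoms are C5, N3 and S9 of the nitrile sulfide and the ring carbons C1 and C7: C5-C1 and S9-C7 form at them, C1-C7 drops to a single bond, and C5-N3 goes from a triple bond to a double bond. Signs aside, the labelled atoms bear 0.12 e more charge at the transition state than at the reactant end of the path. In every 100 steps computed alike whose labelled atoms bear over 0.10 e more charge, signs aside, at the transition state, acetonitrile in the conductor-like model lowers the barrier in 64, raises it in 15 and leaves it about the same in 21: this step belongs to the 15 with the higher barrier; in SMD acetonitrile raises this step's barrier.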